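The reactant, `O=[c:4]1[o:9][n:2][c:8]([CH2:1]c2ccccc2F)[o:6]1`, carries a methylene group, C1, on C8, and C1 in turn bears a phenyl ring with a fluorine on the ring carbon adjacent to the point of attachment. The five-membered ring of this molecule runs from C4 through O9, N2, C8 and O6 and back to C4. C4 holds an exocyclic carbonyl oxygen, which has no label, and its two ring neighbours are O9 and O6. N2 stands between O9 and C8 and bears no group of its own. O9 and O6 are ring oxygens and bear none either. C8 is thus the one ring atom with a carbon substituent, and that substituent is C1, which also holds two hydrogens. The step as drawn is `O=[c:4]1[o:9][n:2][c:8]([CH2:1]c2ccccc2F)[o:6]1>>O=[C:4]=[O:9].Fc1ccccc1[CH2:1][N:2]=[C:8]=[O:6]`. As drawn, from left to right, this step is a loss of carbon dioxide from a dioxazolone to an isocyanate (the Lossen type).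

Two molecules stand on the right of the arrow. One is carbon dioxide, `O=[C:4]=[O:9]`, built from C4, O9 and the unlabelled oxygen. The other is the isocyanate `[O:6]=[C:8]=[N:2][CH2:1]c1ccccc1F`, in which the chain runs from C1 through N2 and C8 to O6. One bond forms, C1-N2. Three bonds break: C1-C8, N2-O9 and C4-O6. Of these three, N2-O9 and C4-O6 lie in the ring, and C1-C8 lies outside it. The two ring bonds part the ring atoms into two sets: C4 and O9 on one side, N2, C8 and O6 on the other. C1 changes its partner from C8 to N2, and the fluorinated phenyl group stays attached to C1 in the exchange. Every labelled atom stands at one end of at least one of these four bonds. O9-C4 rises to a double bond. C8-O6 rises to a double bond. The unlabelled oxygen keeps its double bond to C4. The phenyl ring and its fluorine carry no label and appear unchanged on the product side, with the fluorine still on the ring carbon adjacent to the one that holds C1.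

How far a bond has come means the share that it has made of its change in Wiberg bond order between the path's two ends; energies are electronic, at B3LYP-D3(BJ)/def2-SVP, in the gas phase, counted from the minimum at the reactant end of the path. The barrier comes to 38.0 kcal/mol, the reaction energy to -44.6 kcal/mol. The saddle point has C1-N2 at 2.23 Å (bond order 0.13), C1-C8 at 1.58 Å (bond order 0.79), N2-O9 at 1.93 Å (bond order 0.35) and C4-O6 at 2.18 Å (bond order 0.17). The 206 steps of its class, computed alike, have a median of 45% for how far the four forming and breaking bonds have come at the saddle point, and eight of ten lie between 44% and 46%; here it is 45% on the mean: this step lies at that median. Cut in two at their median reaction energy, -46.1 kcal/mol, these steps stand so: the more downhill half has its saddle points at a median of 45%, the other half at 45%: within a point of each other: in this class the two halves do not part; this step is of the less downhill half. Beside two other classes computed alike, from the most downhill on, each with its median reaction energy and the median of how far the bonds have come at its saddle points: this step's own class, 206 steps: -46.1 kcal/mol, 45%; 174 steps of the kind a 6 pi electrocyclic ring closure: -22.7 kcal/mol, 40%; 209 steps of the kind a [1,5]-sigmatropic shift of a silyl group around a cyclopentadiene ring: +1.8 kcal/mol, 51%. In this step's class the bonds have come within one point of the class's median in eight of ten or more of the steps: so much to allow for on a next step of the class.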